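Student: Can you walk me through this step, from the drawing to the energies?

Tutor: Gladly. Here is the drawing, with labels on the reacting atoms: `CO/[C:4]([CH:8]=[CH2:3])=[CH:6]/[C:7](C)=[C:1]=O>>CO[C:4]1=[CH:8][CH2:3][C:1](=O)[C:7](C)=[CH:6]1`. Start with the two ends of the reactant chain. C1 is the ketene carbon: it carries the oxygen, and its neighbour C7 bears a methyl group. At the other end, C3 is a methylene carbon, and its neighbour C8 carries one hydrogen. Between them, C4 bears the methoxy group and is joined to C8 and to C6.

As drawn, from left to right, this step is a six-electron ring closure of a dienylketene to a cyclohexa-2,4-dienone.

Now compare the two sides of the drawing. C1-C3 forms, and no bond is drawn as breaking. The product as drawn carries a six-membered ring. The double bonds shift as well. C7-C6 rises to a double bond, and C4-C8 rises to a double bond. C1-C7 drops to a single bond, C6-C4 drops to a single bond, and C8-C3 drops to a single bond.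

That leaves some open questions. How long is the new bond at the transition state? The optimised saddle point has C1-C3 at 2.21 Å at the transition state, and the closed ring has C1-C3 at 1.52 Å at the product end of the path.

For the bonds that shift we need a measure: bond orders are Wiberg bond orders in the IAO basis and charges are IAO charges, at B3LYP-D3(BJ)/def2-SVP. C1-C3 has covered 28% of the way to its product bond order at the transition state, with a bond order of 0.28 for C1-C3. On the way to double bonds, the saddle point has a bond order of 1.24 for C7-C6 and a bond order of 1.21 for C4-C8. Then come the bonds drawn double in the reactant, with a bond order of 1.45 for C1-C7, a bond order of 1.50 for C6-C4 and a bond order of 1.61 for C8-C3.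

What charges do the two ends of the new bond carry? The reactant has a charge of 0.41 e on C1 at the reactant end of the path and a charge of -0.28 e on C3, and the saddle point has a charge of 0.37 e on C1 at the transition state and a charge of -0.32 e on C3.

Where between reactant and product does the saddle point lie? The transition state is early, and along the path the bonds change in one stage.

Now for the energies: unless something else is named, an energy here is an electronic energy at ωB97X-D/def2-TZVP on geometries from B3LYP-D3(BJ)/def2-SVP in the gas phase and a barrier is counted from the minimum at the reactant end of the path. How high is the climb? The calculation finds a barrier that comes to 12.8 kcal/mol above the minimum at the reactant end of the path, in electronic energy at ωB97X-D/def2-TZVP//B3LYP-D3(BJ)/def2-SVP in the gas phase.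

And where does the step end? It closes with a reaction energy of -31.0 kcal/mol between the minima at the two ends of the path, in electronic energy at ωB97X-D/def2-TZVP//B3LYP-D3(BJ)/def2-SVP in the gas phase.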